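Here is the step as I would sketch it on a notepad: `CC/[CH:8]=[N+:2](/C)[O-:7].O=[N+]([O-])/[CH:3]=[CH:9]/C(F)(F)F>>CC[C@@H:8]1[N:2](C)[O:7][C@H:3]([N+](=O)[O-])[C@H:9]1C(F)(F)F`. On the left partner, C8 carries an ethyl group and one hydrogen and is double-bonded to N2. N2 carries a methyl group and O7, with a formal positive charge on N2 and a formal negative charge on O7. On the right partner, C3 carries the nitro group, C9 carries the trifluoromethyl group, and a double bond joins the two carbons. The drawing asks for two new bonds, C8-C9 and O7-C3, so a five-membered ring closes through C8, N2, O7, C3 and C9. C8-N2 drops to a single bond, and C9-C3 drops to a single bond.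

The step drawn here, read from left to right, is a 1,3-dipolar cycloaddition of a nitrone to an alkene.

The forecaster reasoned that the nitro and trifluoromethyl groups made the alkene very electron-poor. From the structures one would expect a strong push-pull match with the nitrone, and that match should pull the barrier noticeably below that of an unactivated alkene. Turning two pi bonds into two sigma bonds should make the step strongly exothermic. The forecaster judged that the new sigma bonds would outweigh the lost conjugation between the nitro group and the alkene.

The level is ωB97M-V/def2-TZVP//B3LYP-D3(BJ)/def2-SVP in the gas phase, the energies are given in electronic energy and a barrier is counted from the separated molecules, unless something else is named.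

The exo transition state comes with a 4.0 kcal/mol barrier at ωB97M-V/def2-TZVP//B3LYP-D3(BJ)/def2-SVP in the gas phase, in electronic energy, above the separated molecules. For the height of that climb, the blind forecast of 12.0 kcal/mol for the barrier in electronic energy above the separated molecules at ωB97M-V/def2-TZVP//B3LYP-D3(BJ)/def2-SVP in the gas phase lies 8.0 kcal/mol over the calculated value. Next on the ladder stands a 5.6 kcal/mol barrier at ωB97M-V/def2-TZVP//B3LYP-D3(BJ)/def2-SVP in the gas phase, in electronic energy with zero-point energy, above the separated molecules. The following rung is a 4.9 kcal/mol barrier at ωB97M-V/def2-TZVP//B3LYP-D3(BJ)/def2-SVP in the gas phase, in enthalpy, above the separated molecules.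

The figure a chemist ties to the rate of a step is the gap between the starting point and the saddle point once the thermal terms at a set temperature are counted in.

Here that figure comes to a 19.6 kcal/mol barrier at ωB97M-V/def2-TZVP//B3LYP-D3(BJ)/def2-SVP in the gas phase, in free energy (harmonic, 1 atm), above the separated molecules. A different handling of the low modes brings a 20.1 kcal/mol barrier at ωB97M-V/def2-TZVP//B3LYP-D3(BJ)/def2-SVP in the gas phase, in free energy (low modes after Grimme, 1 atm), above the separated molecules. Switching the standard state brings a 17.7 kcal/mol barrier at ωB97M-V/def2-TZVP//B3LYP-D3(BJ)/def2-SVP in the gas phase, in free energy (harmonic, 1 M), above the separated molecules and an 18.2 kcal/mol barrier at ωB97M-V/def2-TZVP//B3LYP-D3(BJ)/def2-SVP in the gas phase, in free energy (low modes after Grimme, 1 M), above the separated molecules.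

So far every count has started from the separated molecules. The two partners also form a complex, and from that minimum the calculation has a 13.1 kcal/mol barrier at ωB97M-V/def2-TZVP//B3LYP-D3(BJ)/def2-SVP in the gas phase, in electronic energy, above the complex of the two partners. The same zero gives a 15.1 kcal/mol barrier at ωB97M-V/def2-TZVP//B3LYP-D3(BJ)/def2-SVP in the gas phase, in free energy (harmonic, 1 atm), above the complex of the two partners, and a 14.6 kcal/mol barrier at ωB97M-V/def2-TZVP//B3LYP-D3(BJ)/def2-SVP in the gas phase, in free energy (low modes after Grimme, 1 atm), above the complex of the two partners. Counted from the complex of the two partners the barrier in electronic energy at B3LYP-D3(BJ)/def2-SVP in the gas phase is 13.3 kcal/mol higher than counted from the separated molecules. The depth of the complex is no sharp number here: in a double-zeta basis close partners borrow each other's basis functions, and that lowers both the complex and the transition state by a few kcal/mol against the separated molecules.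

The path ends at the ring `CC[C@H]1[C@H](C(F)(F)F)[C@@H]([N+](=O)[O-])ON1C`.

The step has a -28.1 kcal/mol reaction energy at ωB97M-V/def2-TZVP//B3LYP-D3(BJ)/def2-SVP in the gas phase, in electronic energy, between the minima at the two ends of the path. The geometry method finds a -21.4 kcal/mol reaction energy at B3LYP-D3(BJ)/def2-SVP in the gas phase, in electronic energy, between the minima at the two ends of the path. The calculation finds a -41.7 kcal/mol reaction energy at ωB97M-V/def2-TZVP//B3LYP-D3(BJ)/def2-SVP in the gas phase, in electronic energy, between the separate, relaxed molecules of the two sides. The blind forecast of -30.0 kcal/mol for the reaction energy in electronic energy between the separate, relaxed molecules of the two sides at ωB97M-V/def2-TZVP//B3LYP-D3(BJ)/def2-SVP in the gas phase lies 11.7 kcal/mol over the calculated value.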